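The ring in which the bonds change is the ring of the reacting atoms at the saddle point, five atoms in all, and the drawn reaction carries their labels: `C[CH:2](O)[CH2:8][NH:7]/[CH:9]=[CH:6]\N>>C[C@H:2](O)[C@H:6](N)/[CH:9]=[NH+:7]\[CH2-:8]`. The class of this step gathers steps that start from one molecule, drawn from a public data set and recomputed at one level, in each of which, as here, a carbon-carbon bond forms, a carbon-carbon bond breaks, a carbon-nitrogen single bond becomes a double bond and a carbon-carbon double bond becomes a single bond. Of a structure only the changing bonds, and which of them have an atom in common, decide on membership; 9 non-hydrogen atoms is the largest member's size.

What is the reactant? It is one open-chain molecule with no ring as drawn. Its chain runs from C2 through C8, N7 and C9 to C6.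

What sits on these atoms? C2 bears a methyl group, a hydroxyl group and one hydrogen. C8 is a methylene group between C2 and N7. N7 is a neutral nitrogen with one hydrogen. C9 and C6 share the carbon-carbon double bond and bear one hydrogen each, and C6 also bears an amino group.

Which bonds change? C2-C6 forms, joining the two outer atoms of the chain of five. C2-C8 breaks. N7-C9 rises to a double bond. C9-C6 drops to a single bond.

What is new in the product? C6 now bears C2, the amino group, C9 and one hydrogen, and C2 and C6 are both drawn as stereocentres. N7 carries a formal positive charge. C8, a methylene end attached to N7 alone, carries a formal negative charge, and the molecule is neutral overall.

In this class one molecule passes through the saddle point; level, geometries and harmonic frequencies: B3LYP-D3(BJ)/def2-SVP; an ideal gas, 298.15 K, 1 atm; barriers count from the minimum at the reactant end of the path. A Gibbs free energy of activation adds to the electronic barrier the changes in zero-point energy, thermal enthalpy and, times minus the temperature, entropy. In electronic energy the barrier is 74.6 kcal/mol, in free energy 73.5 kcal/mol: this step's correction comes to -1.1 kcal/mol. 36 of this class's steps give a median correction of -2.3 kcal/mol; their middle four fifths span -3.8 kcal/mol to -0.8 kcal/mol; the step told here lies inside that range. With 2.3 kcal/mol taken off, the electronic barrier met the barrier in free energy within 1.5 kcal/mol in at least four of five counted steps; the same serves for a further step of the class. What the median correction gives here, 72.3 kcal/mol, misses the computed 73.5 kcal/mol by 1.2 kcal/mol: inside the margin.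

How often such an estimate holds was counted on some computed cases of the class; for further cases it may hold less often.

On the same geometries the more reliable ωB97M-V/def2-TZVP gives this step an electronic barrier of 84.2 kcal/mol.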